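`O=[C:1]1[CH2:3][C@:6](c2ccccc2)(c2ccccc2F)[O:7]1>>O=[C:1]=[O:7].Fc1ccccc1[C:6](c1ccccc1)=[CH2:3]`

`N#CC[C@:6]1(c2ccccc2)[CH2:3][C:1](=O)[O:7]1>>N#CC[C:6](c1ccccc1)=[CH2:3].O=[C:1]=[O:7]`

Each of the two reactions drawn here, read from left to right, is a loss of carbon dioxide from a beta-lactone ([2+2] cycloreversion to an alkene).

One group is swapped between the two substrates: the 2-fluorophenyl member has a 2-fluorophenyl group on C6, and the cyanomethyl member has a cyanomethyl group on that same carbon. The rest of the two drawings is identical. Each substrate is built on a four-membered lactone ring. Going round that ring, C1 is the carbonyl carbon, C3 is a methylene, C6 is the carbon with the two substituents, and O7 is the ring oxygen, which closes back onto C1. A phenyl ring sits on C6 in both members.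

Two bonds break, C3-C1 and C6-O7, and the ring comes apart into two fragments. C3-C6 rises to a double bond, and O7-C1 rises to a double bond. The changed group is attached directly to C6, an atom of the breaking C6-O7 bond and of the new alkene. In the 2-fluorophenyl member, the fluorine stands on the aryl carbon next to the one bonded to C6. In the cyanomethyl member, a methylene links C6 to the cyano group.

C1, O7 and the carbonyl oxygen end up as carbon dioxide in both reactions. C3 and C6 end up as an alkene with a terminal methylene at C3. At C6, that alkene carries phenyl and 2-fluorophenyl in the 2-fluorophenyl member, and phenyl and cyanomethyl in the cyanomethyl member.

Two barriers that lie 1.0 kcal/mol or less apart count as too close to call; the two barriers have one kind of zero: the reactant at its lowest located minimum; the barriers are told in electronic energy, all of them at B3LYP-D3(BJ)/def2-SVP; one set of geometries, from the gas phase, serves both media.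

In the gas phase one finds a barrier of 29.7 kcal/mol for the 2-fluorophenyl member and of 33.1 kcal/mol for the cyanomethyl member; the 2-fluorophenyl member's is the lower by 3.4 kcal/mol.

The barriers in a conductor-like polarizable continuum model of toluene are 26.0 kcal/mol for the 2-fluorophenyl member and 30.3 kcal/mol for the cyanomethyl member; between the two lies a gap of 4.3 kcal/mol, the 2-fluorophenyl member being the lower.

The change from the gas phase to the conductor-like model of toluene moves the 2-fluorophenyl member's barrier by -3.7 kcal/mol and the cyanomethyl member's by -2.8 kcal/mol; the gap between the two, counted as the cyanomethyl member's barrier less the 2-fluorophenyl member's, changes from +3.4 kcal/mol to +4.3 kcal/mol, by 0.9 kcal/mol.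

For the 196 pairs counted in this class, which 106 reactions make up, by size, the median move is 2.2 kcal/mol for a barrier and 0.8 kcal/mol for a gap, and eight gaps of ten move by 1.6 kcal/mol or less; 151 of the pairs have a gap that is called in the gas phase: in the conductor-like model of toluene the order is kept in 145 of these, turned round in none and too close to call in 6; this pair is one of those counted.

For a further pair of this class, the gap in the conductor-like model of toluene is usually found within 1.6 kcal/mol of the gap in the gas phase; the barriers themselves move at least twice as far: 2.2 kcal/mol in the median against 0.8 kcal/mol; the 1.6 kcal/mol comes from the spread of the gaps' moves and holds nothing of the error of the continuum model.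

For this pair the gap's move is 0.9 kcal/mol: within the 1.6 kcal/mol of eight in ten; and the order stands: the lower barrier is the 2-fluorophenyl member's in the gas phase and in the conductor-like model of toluene.

How often such an estimate holds was counted on some computed cases of the class; for further cases it may hold less often.

The gas-phase barriers are better taken from ωB97M-V/def2-TZVP, which on the same geometries gives 36.8 kcal/mol for the 2-fluorophenyl member and 40.3 kcal/mol for the cyanomethyl member.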